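The bonds to be made and broken stand between named atoms in the drawn reaction: `C[CH:7]=[O:2].N[CH2:1][CH:9](O)[OH:6]>>O[CH:9]=[O:6].C[CH:7]([OH:2])[CH2:1]N`. The bonds that change in this step: a carbon-carbon bond forms, a hydrogen-oxygen bond forms, a carbon-carbon bond breaks, a hydrogen-oxygen bond breaks, a carbon-oxygen single bond becomes a double bond and a carbon-oxygen double bond becomes a single bond; the members of its class, steps that start from two molecules, drawn from a public data set and recomputed here, share this pattern. Membership goes by the changing bonds and by which of them share an atom, not by what else the molecules bear; the largest member has 10 non-hydrogen atoms. The aldehyde `C[CH:7]=[O:2]` is ethanal: C7 is its carbonyl carbon, carrying a methyl group and one hydrogen, and O2 is its carbonyl oxygen, with no hydrogen as drawn. The partner `N[CH2:1][CH:9](O)[OH:6]` is a geminal diol on a two-carbon chain. Its C9 carries two hydroxyl groups and one hydrogen and is joined to C1, a methylene carbon with an amino group. H6 is the hydroxyl hydrogen on O6, and the other hydroxyl group on C9 carries no label. C1-C7 and H6-O2 form, while C9-C1 and O6-H6 break. C9-O6 rises to a double bond and C7-O2 drops to a single bond. At the saddle point the reacting atoms C1, C7, O2, H6, O6 and C9 form a ring of six atoms. The products are formic acid, `[O:6]=[CH:9]O`, whose C9 now bears a hydroxyl group, one hydrogen and the doubly bonded O6, and the amino alcohol `C[CH:7]([OH:2])[CH2:1]N`, whose C7 now bears a methyl group, one hydrogen, the hydroxyl group of O2 and the former H6, and C1 with its amino group. Counted from the separated molecules: electronic energies, gas phase, geometries from B3LYP-D3(BJ)/def2-SVP throughout. Between B3LYP/def2-SVP and B3LYP-D3(BJ)/def2-SVP this step's barrier moves by -5.9 kcal/mol: from 58.7 kcal/mol to 52.8 kcal/mol. Its class, 119 steps computed alike, has a median of -6.4 kcal/mol for that change, with eight of ten from -8.1 kcal/mol to -5.0 kcal/mol: this step lies inside that span. Take the barrier at B3LYP/def2-SVP of a next step computed alike and add the median of its class; the barrier at B3LYP-D3(BJ)/def2-SVP should lie within 1.7 kcal/mol of that: the sum lay that near in eight of ten or more of the steps counted. Taken as it is, this step's barrier at B3LYP/def2-SVP misses the one at B3LYP-D3(BJ)/def2-SVP by 5.9 kcal/mol; once the median is added the distance is 0.5 kcal/mol (the sum: 52.3 kcal/mol): within the allowance. This step is itself among the 119 steps counted.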